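Start with the drawing itself: `CCC[C:8]1=[CH:9][CH2:13][CH2:5][CH:1]=[C:4]1C.Cl[C:2]#[CH:3]>>CCC[c:8]1[cH:9][cH:13][cH:5][cH:1][c:4]1C.Cl[CH:2]=[CH2:3]`. As drawn, from left to right, this step is a transfer of two hydrogens from a cyclohexadiene to an alkyne, drawn as one step. What do you find on and next to the reacting atoms? The diene has a six-membered ring. In that ring, C13 and C5 are neighbouring methylene carbons: C13 bears H13 and a second hydrogen, and C5 bears H5 and a second hydrogen. Next to them stand C9 and C1, each with one hydrogen. C9 is double-bonded to C8, which bears the propyl group, and C1 is double-bonded to C4, which bears the methyl group. And the other molecule? It is chloroacetylene: C2 bears the chlorine, C3 bears a hydrogen, and a triple bond joins them. Which bonds change? H13-C13 and C5-H5 break, while H13-C3 and H5-C2 form. C3-C2 goes from a triple to a double bond. C13-C5, C13-C9, C5-C1 and C4-C8, each drawn single in the diene, gain double-bond character. What comes out? A benzene ring, in which C1-C4 and C8-C9, drawn double in the diene, are now ring bonds, and chloroethene, with C2 bearing chlorine and the former H5, and C3 bearing the former H13 and its original hydrogen. Harmonic frequencies, geometries and energies all come from B3LYP-D3(BJ)/def2-SVP; ideal gases, 1 atm each, 298.15 K; both barriers are heights above the separated molecules; throughout this class two molecules meet at the saddle point. The Gibbs free energy of activation is the electronic barrier plus the changes in zero-point energy and thermal enthalpy, plus the entropy term, which is minus the temperature times the change in entropy. This step has an electronic barrier of 21.8 kcal/mol; in free energy it stands at 29.6 kcal/mol: a correction of +7.8 kcal/mol. Taken alone the entropy term amounts to +11.1 kcal/mol; joining two freely moving molecules into one unit at the saddle point trades translation and rotation for vibration. In the 46 steps counted for this class the median correction is +7.6 kcal/mol, four in five from +7.1 kcal/mol to +9.1 kcal/mol; this step's correction lies inside that range. To estimate a further step of this class, add 7.6 kcal/mol to its electronic barrier and expect to be within 1.5 kcal/mol, as for at least four in five counted steps. On this step the rule predicts 29.4 kcal/mol, the calculation finds 29.6 kcal/mol, 0.2 kcal/mol away, inside the margin. With the geometries unchanged, a better level, ωB97M-V/def2-TZVP, gives this step an electronic barrier of 32.9 kcal/mol.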